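As drawn, `C/[N:8]=[N+:2](\C)[N-:6]C(=O)C(F)(F)F.C1[CH:9]=[CH:4]1>>C[N:8]1[N:2](C)[N:6](C(=O)C(F)(F)F)[C@@H:4]2C[C@H:9]12` carries a methyl group on each of N8 and N2 and a trifluoroacetyl group on N6, while C9 and C4 each bear one hydrogen and are both joined to a ring methylene carbon.

The step drawn here, read from left to right, is a 1,3-dipolar cycloaddition of an azimine to an alkene.

The azimine is an open chain of three nitrogen atoms. N8 is joined to N2 by a double bond, and N2 is joined to N6 by a single bond. The formal positive charge stands on N2, the middle atom of the chain, and the formal negative charge stands on N6. The two ends of the chain carry different groups. N8 bears its methyl group, whereas N6 bears the carbonyl carbon of the acyl group, and that carbonyl carbon in turn carries the trifluoromethyl group. The alkene is cyclopropene, a three-membered ring in which C9 and C4 are the two doubly bonded atoms and the methylene carbon is the third ring atom. As drawn, C9 and C4 carry the same groups, so the alkene's two carbons differ only in which end of the chain each one meets.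

In this step N8-C9 forms and N6-C4 forms, which links each end of the nitrogen chain to one alkene carbon. N8-N2 drops to a single bond, and C9-C4 drops to a single bond. The drawn structures show no bond breaking outright, and the formal charges on N2 and N6 are gone from the product, `CN1[C@H]2C[C@H]2N(C(=O)C(F)(F)F)N1C`. Each of the three nitrogen atoms there has three single bonds, and each keeps the group it had in the azimine. The product holds a five-membered ring of three nitrogens and two carbons, fused to a three-membered ring.

The transition state of this step has the exo shape. The drawn structures give the two ends of the path, and the calculation followed that path from the saddle point down to both of them.

Energies are electronic, at B3LYP-D3(BJ)/def2-SVP in the gas phase, counted from the complex of the two partners; how far a bond has come means the share made of its change in Wiberg bond order between the path's two ends. This step's barrier is 4.6 kcal/mol and its reaction energy -54.1 kcal/mol. At the saddle point N8-C9 measures 2.24 Å (bond order 0.27) and N6-C4 measures 2.29 Å (bond order 0.22). 25%: so far, on the mean, the two forming bonds have come at the saddle point; over 45 steps of the class, computed alike, the median is 39%, and the middle eight tenths run from 35% to 41%: this step lies under the lower end of that span. These steps split at their median reaction energy, -26.9 kcal/mol: the more downhill half has its saddle points at a median of 38%, the other half at 40%: in this class the bonds have come less far at the saddle points of the more downhill steps; this step is of the more downhill half. Three classes, computed alike and ordered by their median reaction energies, each with that median and, behind it, the median of how far the bonds have come at its saddle points: a 1,3-dipolar cycloaddition of a nitrile sulfide to an alkene, 410 steps: -33.6 kcal/mol, 27%; this step's class, 45 steps: -26.9 kcal/mol, 39%; an electrocyclic ring opening of a cyclobutene, 210 steps: -9.5 kcal/mol, 45%. At the more reliable ωB97M-V/def2-TZVP the median reaction energy for the 1,3-dipolar cycloaddition of a nitrile sulfide to an alkene would be about -44 kcal/mol in place of -33.6 kcal/mol.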